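`O=[c:3]1[o:1][n:8][c:5](-[c:7]2ccc(Br)nc2)[o:9]1`

A: The forecaster thought first of the weak N8-O1 bond on seeing this drawing: `O=[c:3]1[o:1][n:8][c:5](-[c:7]2ccc(Br)nc2)[o:9]1>>O=[C:3]=[O:1].Brc1cc[c:7]([N:8]=[C:5]=[O:9])cn1`. The step drawn here, read from left to right, is a loss of carbon dioxide from a dioxazolone to an isocyanate (the Lossen type).

B: What has to change, judging by the drawing alone?

A: The ring holds five atoms, namely O1, C3, O9, C5 and N8, and C5 carries the bromopyridine ring through C7. C7-N8 forms, while C7-C5, N8-O1 and C3-O9 break. O9 stays on C5, and O1 stays on C3.

B: And the reasoning from there?

A: The forecaster reasoned that N8 would become electron-deficient as N8-O1 stretched. It reasoned that the aryl group on C5 would then slide across to N8. O9 should release C3 in the same motion.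

B: What about the barrier?

A: The forecaster argued that migration to such a nitrogen should be helped by electron density on the migrating carbon. It thought a bromopyridyl ring would supply less of that density than a plain phenyl ring. The forecaster concluded that the barrier would sit toward the upper end of its range.

B: And the geometry of the saddle point?

A: The forecaster pictured C7-N8 as partly formed, somewhere between a bonding and a nonbonding distance. It pictured C3-O9 as clearly broken in character, with the two atoms still not far apart. The forecaster concluded that a transition state with bonds breaking substantially and the new bond partly formed would be central.

B: Now the calculation. What sort of saddle point is it?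

A: The optimised structure has a single imaginary frequency of 378i cm-1. Take the new bond: the saddle point has C7-N8 at 2.16 Å at the transition state; the forecast of 2.05 Å for C7-N8 is 0.11 Å shorter than the calculated value and counts as a hit.

B: And the bond to the departing carbon dioxide?

A: At the start stands C3-O9 at 1.39 Å at the reactant end of the path. The saddle point then has C3-O9 at 2.20 Å at the transition state; the forecast of 1.85 Å for C3-O9 is 0.35 Å shorter than the calculated value.

B: The two remaining bonds?

A: The ring starts with N8-O1 at 1.40 Å at the reactant end of the path and C7-C5 at 1.46 Å. The saddle point has N8-O1 at 1.92 Å at the transition state and C7-C5 at 1.52 Å.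

B: How far has each bond come?

A: Bond orders are Wiberg bond orders in the IAO basis and charges are IAO charges, at B3LYP-D3(BJ)/def2-SVP. C3-O9 has covered 83% of the way to its product bond order at the transition state, and N8-O1 has covered 64% of the way to its product bond order. C7-C5 has covered 20% of the way to its product bond order, and C7-N8 has covered 13% of the way to its product bond order. The four forming and breaking bonds have made 45% of their change in bond order on average; the blind forecast that the transition state would be central holds: this is a central transition state. Along the path the bonds change in one stage.

B: What happens on the oxygen that stays with C5?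

A: The reactant end has O9 with a charge of -0.30 e at the reactant end of the path, and the saddle point has O9 with a charge of -0.48 e at the transition state. The two carbon-oxygen bonds that stay in place show C5-O9 with a bond order of 1.52 and O1-C3 with a bond order of 1.68.

B: Then the energy.

A: What follows is electronic energy with zero-point energy at ωB97M-V/def2-TZVP on geometries from B3LYP-D3(BJ)/def2-SVP in the gas phase wherever nothing else is named, with each barrier counted from the reactant at its lowest located minimum. Between the two sides lies a -41.4 kcal/mol reaction energy in electronic energy with zero-point energy between the separate, relaxed molecules of the two sides at ωB97M-V/def2-TZVP//B3LYP-D3(BJ)/def2-SVP in the gas phase.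

B: And the climb to the saddle point?

A: On the geometries optimised at B3LYP-D3(BJ)/def2-SVP, the saddle point's and those of the minima on both sides, the barrier in electronic energy with zero-point energy above the reactant at its lowest located minimum in the gas phase comes to 38.8 kcal/mol at B3LYP-D3(BJ)/def2-SVP, 46.4 kcal/mol at PBE0-D3(BJ)/def2-SVP, 43.8 kcal/mol at PBE0-D3(BJ)/def2-TZVP, 45.6 kcal/mol at ωB97X-D/def2-SVP and 41.3 kcal/mol at ωB97M-V/def2-TZVP. The blind forecast of 33.0 kcal/mol for the barrier in electronic energy with zero-point energy above the reactant at its lowest located minimum at ωB97M-V/def2-TZVP//B3LYP-D3(BJ)/def2-SVP in the gas phase lies 8.3 kcal/mol under the calculated value.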